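Take the bonds to be made and broken in this reaction, `CC(C)(C)[CH2:7][CH2:6][N+:3](C)(C)[O-:2]>>CC(C)(C)[CH:7]=[CH2:6].C[N:3](C)[OH:2]`: H7-O2 forms, while H7-C7 and C6-N3 break. The step drawn here, read from left to right, is a Cope elimination. What stands on the left? One molecule, the amine oxide `CC(C)(C)[CH2:7][CH2:6][N+:3](C)(C)[O-:2]`. N3 carries a formal positive charge, two methyl groups and C6, and O2 on N3 carries a formal negative charge. What sits at the carbons that react? C6 is a methylene carbon between N3 and C7, and C7 bears two hydrogens, H7 among them, plus a tert-butyl group. You can see that the two bonds that break belong to neighbouring carbons, and that the new bond ends on the oxygen attached to N3. And what stands on the right? Two neutral molecules. C7-C6 rises to a double bond in the alkene `[CH2:6]=[CH:7]C(C)(C)C`, with C6 as its methylene end and the tert-butyl group on C7. O2 becomes the hydroxyl oxygen of the hydroxylamine `C[N:3](C)[OH:2]`, where N3 bears O2 and two methyl groups, and neither atom has a formal charge. The barriers told here are electronic energies, all at B3LYP-D3(BJ)/def2-SVP; a barrier is counted from the reactant at its lowest located minimum; no structure was relaxed in a solvent model: each such model acts on the gas-phase geometries as they are. This step's barrier stands at 18.2 kcal/mol in the gas phase and at 21.6 kcal/mol in a conductor-like polarizable continuum model of toluene: the change of medium shifts the barrier by +3.4 kcal/mol. Across the 73 steps counted in this class, eight of ten shifts lie from +1.4 kcal/mol to +3.0 kcal/mol, around a median of +2.4 kcal/mol; this step belongs to those counted and lies above that span. For a further step that belongs to this class, add 2.4 kcal/mol to its barrier in the gas phase to estimate the one in the conductor-like model of toluene; that estimate has a margin of 1.0 kcal/mol (so far does the span reach from its median); the margin takes up the spread of the shift: how near a continuum model comes to a real solvent is another matter. On the present step 18.2 kcal/mol plus 2.4 kcal/mol comes out at 20.6 kcal/mol; in the conductor-like model of toluene the calculation finds 21.6 kcal/mol, and that leaves 1.0 kcal/mol, inside the margin; with nothing added the gap would be 3.4 kcal/mol; the margin goes by the span's longer side, so a step past the end that lies nearer the median may still be inside it. On the same geometries the more reliable ωB97M-V/def2-TZVP gives this step a gas-phase barrier of 27.6 kcal/mol.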